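Start with what sits on and next to the reacting atoms in the drawing: `C[c:2]1[cH:9][cH:1]c(=O)o[cH:6]1.c1csc([C:8]#[CH:3])c1>>C[C:2]1=[CH:9][C@@H:1]2C(=O)O[C@H:6]1[CH:3]=[C:8]2c1cccs1`. The step drawn here, read from left to right, is a Diels-Alder reaction of a 2-pyrone with an alkyne. The pyrone is a six-membered ring of five carbons and one oxygen, and it holds a ring carbonyl group. C1 carries a hydrogen and stands right beside the carbonyl carbon. C6 also carries a hydrogen and is bonded to the ring oxygen, which is the single-bonded oxygen of the ester group. C9 carries a hydrogen and links C1 to C2. C2 carries the one substituent on the ring, a methyl group, and is bonded to C6. Written with localised bonds, the four carbons form a diene, with double bonds at C1-C9 and C2-C6 and a single bond at C9-C2. The alkyne is terminal: C3 carries a hydrogen, and C8 carries a thiophene ring, joined through the ring carbon next to sulfur. Two bonds form, and none breaks. C1 bonds to C8, so the ring carbon beside the carbonyl group takes the alkyne carbon that bears the thiophene. C6 bonds to C3, so the ring carbon on oxygen takes the terminal alkyne carbon. C1-C9 drops to a single bond, C2-C6 drops to a single bond, and C9-C2 rises to a double bond. C8-C3 drops from a triple to a double bond. The product has a new six-membered carbon ring, made of C1, C9, C2, C6, C3 and C8, and the ester group bridges C1 and C6. Each of these two carbons is now saturated and bears one hydrogen. Electronic energies in the gas phase, barriers from the separated molecules; both levels on geometries from B3LYP-D3(BJ)/def2-SVP. From B3LYP-D3(BJ)/def2-SVP to ωB97M-V/def2-TZVP this step's barrier goes from 16.1 kcal/mol to 24.9 kcal/mol: by +8.8 kcal/mol. In its class, 77 steps computed alike, the same change comes to +4.7 kcal/mol in the median and to between +4.0 kcal/mol and +8.1 kcal/mol in eight of ten: this step lies over the upper end of that span. In eight of ten or more of these steps the class's median, added to the barrier at B3LYP-D3(BJ)/def2-SVP, gave the barrier at ωB97M-V/def2-TZVP to within 3.4 kcal/mol: on a next step of the class computed alike allow for that much. This step's own sum, 20.8 kcal/mol, misses its barrier at ωB97M-V/def2-TZVP by 4.1 kcal/mol: more than the allowance; taken as it is, the barrier at B3LYP-D3(BJ)/def2-SVP misses that at ωB97M-V/def2-TZVP by 8.8 kcal/mol; this step is one of the 77 steps counted.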